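Consider first the groups on the reacting atoms in `C/[N+:5]([CH2-:8])=[CH:3]/c1ccccc1.C[C:1]#[CH:9]>>C[N:5]1[CH2:8][CH:9]=[C:1](C)[C@H:3]1c1ccccc1`. C3 carries a phenyl group and one hydrogen, and C8 is a bare methylene end bearing the formal negative charge. Between them stands N5, with the formal positive charge and a methyl group. On the alkyne, C1 bears a methyl group and C9 a hydrogen. Two bonds form, C3-C1 and C8-C9, and C3-N5 drops to a single bond. The product is a five-membered ring of four carbons and one nitrogen, with one carbon-carbon double bond.

The step drawn here, read from left to right, is a 1,3-dipolar cycloaddition of an azomethine ylide to an alkyne.

From these structures the forecaster reasoned that the frontier orbitals of the ylide would lie high. It judged the alkyne unactivated and still expected a favorable orbital interaction. The phenyl group on C3 was thought to give up part of its conjugation, which should add to the barrier. The forecaster reasoned that a charged ylide of high energy would become a neutral ring holding a stable alkene. It expected two new carbon-carbon bonds to pay for one lost alkyne pi bond.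

How high, then, is the saddle point? For the energies that follow, unless the sentence names something else, read every energy as electronic energy at ωB97M-V/def2-TZVP on geometries from B3LYP-D3(BJ)/def2-SVP in the gas phase and every barrier as measured from the separated molecules. The calculation gives a 3.8 kcal/mol barrier in electronic energy above the separated molecules at ωB97M-V/def2-TZVP//B3LYP-D3(BJ)/def2-SVP in the gas phase. The blind forecast of 12.0 kcal/mol for the barrier in electronic energy above the separated molecules at ωB97M-V/def2-TZVP//B3LYP-D3(BJ)/def2-SVP in the gas phase lies 8.2 kcal/mol over the calculated value.

That figure is only the first of several for one and the same structure. Zero-point energy is the vibrational energy that a molecule retains even in its lowest quantum state. With that term in the count, the step has a 5.1 kcal/mol barrier in electronic energy with zero-point energy above the separated molecules at ωB97M-V/def2-TZVP//B3LYP-D3(BJ)/def2-SVP in the gas phase. Enthalpy brings a 4.5 kcal/mol barrier in enthalpy above the separated molecules at ωB97M-V/def2-TZVP//B3LYP-D3(BJ)/def2-SVP in the gas phase. The harmonic treatment comes to a 16.8 kcal/mol barrier in free energy (harmonic, 1 atm) above the separated molecules at ωB97M-V/def2-TZVP//B3LYP-D3(BJ)/def2-SVP in the gas phase. With the low modes handled after Grimme, the count is a 17.0 kcal/mol barrier in free energy (low modes after Grimme, 1 atm) above the separated molecules at ωB97M-V/def2-TZVP//B3LYP-D3(BJ)/def2-SVP in the gas phase. Under the other standard state, the harmonic treatment comes to a 14.9 kcal/mol barrier in free energy (harmonic, 1 M) above the separated molecules at ωB97M-V/def2-TZVP//B3LYP-D3(BJ)/def2-SVP in the gas phase. The Grimme treatment under that standard state yields a 15.1 kcal/mol barrier in free energy (low modes after Grimme, 1 M) above the separated molecules at ωB97M-V/def2-TZVP//B3LYP-D3(BJ)/def2-SVP in the gas phase.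

The zero of the count is a separate matter. The two molecules also form a complex at the reactant end of the path, and this minimum offers a second starting point. From it the calculation has an 8.6 kcal/mol barrier in electronic energy above the complex of the two partners at ωB97M-V/def2-TZVP//B3LYP-D3(BJ)/def2-SVP in the gas phase. The same starting point carries a 10.6 kcal/mol barrier in free energy (low modes after Grimme, 1 M) above the complex of the two partners at ωB97M-V/def2-TZVP//B3LYP-D3(BJ)/def2-SVP in the gas phase.

Where does the step lead? The path closes on a reaction energy of -80.4 kcal/mol in electronic energy between the minima at the two ends of the path at ωB97M-V/def2-TZVP//B3LYP-D3(BJ)/def2-SVP in the gas phase. The geometry method returns a reaction energy of -75.1 kcal/mol in electronic energy between the minima at the two ends of the path at B3LYP-D3(BJ)/def2-SVP in the gas phase. The calculation also has a reaction energy of -85.3 kcal/mol in electronic energy between the separate, relaxed molecules of the two sides at ωB97M-V/def2-TZVP//B3LYP-D3(BJ)/def2-SVP in the gas phase. The blind forecast of -62.0 kcal/mol for the reaction energy in electronic energy between the separate, relaxed molecules of the two sides at ωB97M-V/def2-TZVP//B3LYP-D3(BJ)/def2-SVP in the gas phase lies 23.3 kcal/mol over the calculated value.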